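In `[H]/N=C1\OC[C@@H:9]1[OH:1]`, C9 carries a hydroxyl group, made up of O1 and H1, and one hydrogen, H9; its remaining two bonds run to a ring methylene carbon and to the carbon of the imine group. The step as drawn is `[H]/N=C1\OC[C@@H:9]1[OH:1]>>[H][H].[H]/N=C1\OC[C:9]1=[O:1]`. In this step a hydrogen-hydrogen bond forms, a carbon-hydrogen bond breaks, a hydrogen-oxygen bond breaks and a carbon-oxygen single bond becomes a double bond; the steps of its class, steps that start from one molecule, taken from two public data sets and computed anew, all share this pattern of bonds between the same elements. Of a structure only the changing bonds, and which of them have an atom in common, decide on membership; 9 non-hydrogen atoms is the largest member's size.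

The reactant is a single neutral molecule built on a four-membered ring of three carbons and one oxygen. The ring oxygen joins the methylene carbon to the imine carbon, whose double bond outside the ring ends in a nitrogen bearing one hydrogen. H1 and H9 sit on two neighbouring atoms, O1 and C9, which are joined by a single bond in the reactant. The O1-H1 bond and the C9-H9 bond break, and the H1-H9 bond forms between the two hydrogens they release. At the saddle point the reacting atoms form a ring of four atoms: C9, H9, H1 and O1. The products are two molecules, `[H][H]` and `[H]/N=C1\OC[C:9]1=[O:1]`. New in the ring product is the double bond: O1-C9 rises to a double bond, C9 bears no hydrogen, and O1 is a carbonyl oxygen.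

Electronic energies in the gas phase, barriers from the minimum at the reactant end of the path; both levels on geometries from B3LYP-D3(BJ)/def2-SVP. -2.1 kcal/mol: by so much this step's barrier moves from M06-2X/def2-TZVP, 97.7 kcal/mol, to ωB97M-V/def2-TZVP, 95.6 kcal/mol. Eight of ten of the 106 steps of its class computed alike show a move between -2.7 kcal/mol and -1.4 kcal/mol, with a median of -1.8 kcal/mol: this step lies inside that span. For a next step of this class computed alike: add the class's median to the barrier at M06-2X/def2-TZVP and allow for 0.9 kcal/mol: in eight of ten or more of these steps the sum lay that near the barrier at ωB97M-V/def2-TZVP. If nothing is added, this step's barrier at M06-2X/def2-TZVP is 2.1 kcal/mol off the one at ωB97M-V/def2-TZVP; once the median is added the distance is 0.3 kcal/mol (the sum: 95.9 kcal/mol): within the allowance. This step belongs to the 106 steps counted.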